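`COC(=O)[C@@]1(CO)C[C@:4]2(C)[N:1]=[N:6][C@H:2]1[N:3]=[N:5]2`

Start with the two bridgehead carbons of the reactant. C4 carries a methyl group and is bonded to a ring methylene. C2 carries one hydrogen and is bonded to a quaternary carbon that bears the ester group and the hydroxymethyl group. Three bridges of two atoms each join C2 and C4: N1 with N6, N3 with N5, and the methylene with the quaternary carbon. What happens to this cage? You can follow it in the reaction as drawn: `COC(=O)[C@@]1(CO)C[C@:4]2(C)[N:1]=[N:6][C@H:2]1[N:3]=[N:5]2>>COC(=O)[C@@]1(CO)C[C:4](C)=[N:1][N:6]=[CH:2]1.[N:3]#[N:5]`

As drawn, from left to right, this step is a retro-Diels-Alder loss of dinitrogen from the bicyclic adduct of an azine and an alkene.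

Which bonds must change? C4-N5 and N3-C2 break, and that frees N3 and N5 as dinitrogen, with N3-N5 rising to a triple bond. In the ring left behind, C4-N1 rises to a double bond, C2-N6 rises to a double bond, and N6-N1 drops to a single bond.

So how high should the barrier be, and how much energy should come out? The forecaster reasoned that two weak azo units would give way to a stable dinitrogen molecule and a conjugated ring. It expected the reaction energy to reflect that gain. The forecaster judged that the same gain should ease the climb. The forecaster thought the barrier should sit below that of an all-carbon bicyclic azoalkane because the forming diene would contain two nitrogens and the reactant would already be weakened by two azo linkages.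

Now you can turn to the calculation. Throughout, the level is ωB97M-V/def2-TZVP//B3LYP-D3(BJ)/def2-SVP in the gas phase and the energies are given in electronic energy, unless something else is named; a barrier is counted from the reactant at its lowest located minimum. For the climb to the saddle point, the calculation gives an 11.2 kcal/mol barrier in electronic energy above the reactant at its lowest located minimum at ωB97M-V/def2-TZVP//B3LYP-D3(BJ)/def2-SVP in the gas phase. The blind forecast of 14.0 kcal/mol for the barrier in electronic energy above the reactant at its lowest located minimum at ωB97M-V/def2-TZVP//B3LYP-D3(BJ)/def2-SVP in the gas phase was 2.8 kcal/mol too high.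

Is that the only number you could call the barrier? Go through the kinds of energy in turn. With zero-point energy included, you read a 9.3 kcal/mol barrier in electronic energy with zero-point energy above the reactant at its lowest located minimum at ωB97M-V/def2-TZVP//B3LYP-D3(BJ)/def2-SVP in the gas phase. The enthalpy shows a 9.5 kcal/mol barrier in enthalpy above the reactant at its lowest located minimum at ωB97M-V/def2-TZVP//B3LYP-D3(BJ)/def2-SVP in the gas phase.

The quantity that comes next is the one that enters the rate of a step: the cost of reaching the saddle point, heat and disorder counted alike.

With harmonic modes, you find a 9.0 kcal/mol barrier in free energy (harmonic, 1 atm) above the reactant at its lowest located minimum at ωB97M-V/def2-TZVP//B3LYP-D3(BJ)/def2-SVP in the gas phase. What about the low modes? Treated after Grimme, they give a 9.0 kcal/mol barrier in free energy (low modes after Grimme, 1 atm) above the reactant at its lowest located minimum at ωB97M-V/def2-TZVP//B3LYP-D3(BJ)/def2-SVP in the gas phase. And the standard state? That choice leads to a 9.0 kcal/mol barrier in free energy (harmonic, 1 M) above the reactant at its lowest located minimum at ωB97M-V/def2-TZVP//B3LYP-D3(BJ)/def2-SVP in the gas phase for harmonic modes, and to a 9.0 kcal/mol barrier in free energy (low modes after Grimme, 1 M) above the reactant at its lowest located minimum at ωB97M-V/def2-TZVP//B3LYP-D3(BJ)/def2-SVP in the gas phase for the Grimme treatment.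

From where do you count? The minimum at the reactant end of the path is a starting point of its own, and there you have an 11.2 kcal/mol barrier in electronic energy above the minimum at the reactant end of the path at ωB97M-V/def2-TZVP//B3LYP-D3(BJ)/def2-SVP in the gas phase.

Where does the step lead? The path ends with a reaction energy in electronic energy between the minima at the two ends of the path at ωB97M-V/def2-TZVP//B3LYP-D3(BJ)/def2-SVP in the gas phase that comes to -37.3 kcal/mol. The separated products give a reaction energy in electronic energy between the separate, relaxed molecules of the two sides at ωB97M-V/def2-TZVP//B3LYP-D3(BJ)/def2-SVP in the gas phase that comes to -37.5 kcal/mol. The geometry method gives a reaction energy in electronic energy between the minima at the two ends of the path at B3LYP-D3(BJ)/def2-SVP in the gas phase that comes to -34.1 kcal/mol. Concerning the end point, the blind forecast of -52.0 kcal/mol for the reaction energy in electronic energy between the separate, relaxed molecules of the two sides at ωB97M-V/def2-TZVP//B3LYP-D3(BJ)/def2-SVP in the gas phase was 14.5 kcal/mol too low.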